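The forecaster had the two drawn structures, the list of bonds that change, and the note that the reacting atoms sit in a six-membered ring of boat shape with the ester s-cis. It had no energy, no distance and no bond order from any calculation. The starting material is `CCOC(=O)/[CH:9]=[CH:8]/[CH2:1][CH2:5]/[CH:3]=[CH:4]/C`, a chain with two double bonds and an ethyl ester at one end. The product is `CCOC(=O)[C@H:9]([C@H:4](C)[CH:3]=[CH2:5])[CH:8]=[CH2:1]`, which carries two vinyl groups.

Reading the drawings is simple enough. C5-C1, the single bond in the middle of the chain, breaks. C4-C9 forms as the new bond between the two outer carbons. C3-C5 rises to a double bond and C1-C8 rises to a double bond. C4-C3 drops to a single bond and C8-C9 drops to a single bond. C9 bears the ester group and C4 bears the methyl group, so the new bond joins two carbons that each become stereocentres.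

From there the forecaster reasoned about the height of the climb. It argued that the boat arrangement should cost extra energy against a chair. The forecaster thought the ester on C9 would support radical-like character in its own three-carbon fragment, and that this would take something off the barrier. It also expected the product to lie above the starting material, since a conjugated and more substituted pair of alkenes would be traded for two terminal ones. In the forecaster's view that energy cost should keep the barrier from going lower, and it should push the transition state toward the product side. The forecaster concluded that the transition state would be late. It therefore expected C4-C9 to be already fairly short there, and it expected C5-C1 to be stretched further than that, with both distances opened up by the ester's effect.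

Now to the optimised saddle point, starting with the new bond. The calculation finds a C4-C9 distance of 2.33 Å at the transition state, on the way to a C4-C9 distance of 1.57 Å at the product end of the path. For this distance, the blind forecast of 2.12 Å for C4-C9 at the transition state is 0.21 Å shorter than the calculated value. The bond that goes away starts from a C5-C1 distance of 1.55 Å at the reactant end of the path, and the saddle point shows a C5-C1 distance of 2.39 Å at the transition state. The forecast of 2.28 Å for C5-C1 is 0.11 Å shorter than the calculated value and counts as a hit.

Distances say only part of how far each bond has come, and bond orders give the other part. A word on definitions: bond orders are Wiberg bond orders in the IAO basis and charges are IAO charges, at B3LYP-D3(BJ)/def2-SVP. The two bonds across the ring come out with a bond order of 0.33 for C4-C9 at the transition state and a bond order of 0.29 for C5-C1. In terms of progress, C4-C9 has covered 36% of the way to its product bond order, while C5-C1 has covered 70% of the way to its product bond order. Averaged over the pair, the two forming and breaking bonds have made 53% of their change in bond order on average. On where the saddle point sits between the two ends, the blind forecast that the transition state would be late does not hold: the transition state is central.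

That leaves the energies. By way of convention, the level is ωB97M-V/def2-TZVP//B3LYP-D3(BJ)/def2-SVP in the gas phase and the energies are given in electronic energy, unless something else is named; a barrier is counted from the reactant at its lowest located minimum. The transition state computed for this step is a boat. The two sides of the reaction are separated by a reaction energy in electronic energy between the separate, relaxed molecules of the two sides at ωB97M-V/def2-TZVP//B3LYP-D3(BJ)/def2-SVP in the gas phase that comes to 3.6 kcal/mol. The geometry method itself yields a barrier in electronic energy above the reactant at its lowest located minimum at B3LYP-D3(BJ)/def2-SVP in the gas phase that comes to 37.8 kcal/mol. The reference functional on the same geometries returns a barrier in electronic energy above the reactant at its lowest located minimum at ωB97M-V/def2-TZVP//B3LYP-D3(BJ)/def2-SVP in the gas phase that comes to 46.2 kcal/mol. Set against this number, the blind forecast of 39.0 kcal/mol for the barrier in electronic energy above the reactant at its lowest located minimum at ωB97M-V/def2-TZVP//B3LYP-D3(BJ)/def2-SVP in the gas phase lies 7.2 kcal/mol under the calculated value.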